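`C/C(=N\OC(=O)c1cc[c:1]([I:2])cc1)c1nccs1.[Cu:4]<-1([N:3]2C(CCC2)=O)<-[n]2c(-c3[n]1cccc3)cccc2`

The groups next to the metal come first, and they sit on the copper atom Cu4 of this copper complex with its aryl iodide partner: `C/C(=N\OC(=O)c1cc[c:1]([I:2])cc1)c1nccs1.[Cu:4]<-1([N:3]2C(CCC2)=O)<-[n]2c(-c3[n]1cccc3)cccc2>>[Cu:4]<-1([c:1]2ccc(cc2)C(O/N=C(\C)c2sccn2)=O)(<-[n]2ccccc2-c2cccc[n]12)([N:3]1CCCC1=O)[I:2]`. The ligands on Cu4 at the start include bipyridine and a deprotonated pyrrolidinone. The bipyridine holds Cu4 through both of its ring nitrogens, and the pyrrolidinone, a five-membered lactam ring, holds it through N3, the atom bonded to the carbonyl carbon of that ring. Arrows in the drawing mark ligands that give both electrons of the bond. The structures and energies come from OrbMol v2, a neural network potential. The two molecules form a single complex at the start. At the start the aryl halide lies beside the complex and is not bound to Cu4, so the barrier holds its whole approach. The benzene ring that carries I2 on C1 also bears a carbonyl group, and the ester oxygen of that group is bonded to the nitrogen of an oxime, whose carbon holds a methyl group and a five-membered thiazole ring. As the drawing has it, Cu4-C1 and Cu4-I2 form while C1-I2 breaks. The drawing shows an oxidative addition of an aryl halide to a neutral copper complex. In the end form Cu4 carries the aryl group, the iodine, N3 and both bipyridine nitrogens.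

The drawing leaves several matters open. Which spin state does the complex occupy along this path? The complex was taken as a singlet throughout. How far does C1-I2 stretch along the way? C1-I2 stands at 2.41 Å at the top, against 2.09 Å at the outset and 3.03 Å at the finish. How soon do the new contacts to Cu4 take shape? At the top Cu4-C1 is 2.06 Å, at the finish 1.90 Å, and Cu4-I2 moves from 2.53 Å at the top to 2.49 Å at the finish. Does N3 stay on Cu4 as the iodine arrives? Cu4-N3 is 1.97 Å at the top and 1.90 Å at the finish. What happens to the angles around Cu4? The angle C1-Cu4-I2 runs from 62° at the top to 86° at the finish, and the angle N3-Cu4-C1 moves from 93° at the top to 85° at the finish.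

What does the passage cost in energy? OrbMol v2 imitates ωB97M-V/def2-TZVPD, and a small network taught at that level on similar steps corrected the electronic energies. The electronic energies hold no zero-point energy. The measure is gas-phase electronic energy, from the starting minimum. The path crosses a saddle point 23.9 kcal/mol above the start. Only one starting conformer and arrangement of the partners was followed. Counted from the start, the final form is 18.8 kcal/mol higher. The final minimum has a barrier of 5.1 kcal/mol for the way back. Copper holds one nitrogen of the chelating ligand only loosely at the end of this step.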